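A: Take `COC(OC)[C:2](=[O:4])[C:6]1=[C:1]([CH3:8])CCC1>>COC(OC)/[C:2]([OH:4])=[C:6]1\CCC[C:1]1=[CH2:8]`. H8-O4 has to form and H8-C8 has to break.

B: So H8 leaves the methyl carbon C8, which stands on C1 of the five-membered ring, and arrives on the carbonyl oxygen O4. What do the drawn bonds between those two atoms do?

A: C8-C1 rises to a double bond and C1-C6 drops to a single bond. C6-C2 rises to a double bond and C2-O4 drops to a single bond.

B: What class of step is this?

A: The step drawn here, read from left to right, is a [1,5] sigmatropic shift of hydrogen from a methyl group, cis to the carbonyl group, to the oxygen of an enone or enal, giving a dienol.

B: Where do the structures come from?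

A: The saddle point and the minima on both sides were optimised at B3LYP-D3(BJ)/def2-SVP. Each other level is a single point on those structures.

B: How high is the barrier at each level, and how far apart do the values lie?

A: Unless something else is named, barriers are counted from the reactant at its lowest located minimum and given in electronic energy, in the gas phase, at B3LYP-D3(BJ)/def2-SVP. For this hydrogen shift, the calculation gives a barrier that comes to 30.2 kcal/mol above the reactant at its lowest located minimum, in electronic energy at B3LYP-D3(BJ)/def2-SVP in the gas phase.

B: And the single point at B3LYP/def2-SVP?

A: That one yields a barrier that comes to 31.0 kcal/mol above the reactant at its lowest located minimum, in electronic energy at B3LYP/def2-SVP//B3LYP-D3(BJ)/def2-SVP in the gas phase.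

B: And at ωB97M-V/def2-TZVP?

A: There the saddle point stands at a barrier that comes to 32.8 kcal/mol above the reactant at its lowest located minimum, in electronic energy at ωB97M-V/def2-TZVP//B3LYP-D3(BJ)/def2-SVP in the gas phase.

B: Now the energy of the dienol `C=C1CCC/C1=C(/O)C(OC)OC`, in the same order of levels.

A: The level of the optimisation supplies a reaction energy of 12.2 kcal/mol between the reactant and the product, each at its lowest located minimum, in electronic energy at B3LYP-D3(BJ)/def2-SVP in the gas phase. Next stands a reaction energy of 12.4 kcal/mol between the reactant and the product, each at its lowest located minimum, in electronic energy at B3LYP/def2-SVP//B3LYP-D3(BJ)/def2-SVP in the gas phase. The third value is a reaction energy of 11.2 kcal/mol between the reactant and the product, each at its lowest located minimum, in electronic energy at ωB97M-V/def2-TZVP//B3LYP-D3(BJ)/def2-SVP in the gas phase.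

B: Back to the barrier, then. What does the dispersion term do to it?

A: At B3LYP-D3(BJ)/def2-SVP, in electronic energy, the D3(BJ) dispersion term moves the barrier, counted from the reactant at its lowest located minimum, by 0.8 kcal/mol: the two values count as about the same.

B: And how far does the remaining level stand from the level of the optimisation?

A: Set against B3LYP-D3(BJ)/def2-SVP, ωB97M-V/def2-TZVP//B3LYP-D3(BJ)/def2-SVP raises the barrier, counted from the reactant at its lowest located minimum, by 2.6 kcal/mol; both barriers are in electronic energy in the gas phase.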